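In `C1CC1[C:6]#[N+:2][O-:3]` a cyclopropyl ring is bonded to C6, the carbon of the C6-N2 triple bond; N2 bears the formal positive charge and O3 the formal negative charge. In `C/[N:5]=[CH:8]/CC(F)(F)F` a methyl group stands on N5, and C8 carries one hydrogen and a methylene group that bears a trifluoromethyl group. The step as drawn is `C1CC1[C:6]#[N+:2][O-:3].C/[N:5]=[CH:8]/CC(F)(F)F>>C[N:5]1[C:6](C2CC2)=[N:2][O:3][C@@H:8]1CC(F)(F)F`. Two bonds form, C6-N5 and O3-C8. N5-C8 drops to a single bond, and C6-N2, drawn triple on the left, is drawn double on the right. In the product N5, C6, N2, O3 and C8 make up a five-membered ring, with the cyclopropyl ring on C6 and the methyl group on N5. The step drawn here, read from left to right, is a 1,3-dipolar cycloaddition of a nitrile oxide to an imine.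

The saddle point of this step was located at B3LYP-D3(BJ)/def2-SVP in the gas phase, and there the reacting atoms form a ring of five atoms. The minima on both sides were optimised at that same level. Every other level named below is a single-point calculation on those structures. How high is the barrier at each level, and what is the reaction energy? How far does each barrier lie from the barrier at the level of the geometry? Unless something else is named, an energy here is an electronic energy at B3LYP-D3(BJ)/def2-SVP in the gas phase and a barrier is counted from the separated molecules. The calculation gives the step a barrier that comes to 5.4 kcal/mol in electronic energy above the separated molecules at B3LYP-D3(BJ)/def2-SVP in the gas phase. The same step has a reaction energy that comes to -42.2 kcal/mol in electronic energy between the separate, relaxed molecules of the two sides at B3LYP-D3(BJ)/def2-SVP in the gas phase.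

A level with the same basis set comes next, and the single point there yields a barrier that comes to 13.9 kcal/mol in electronic energy above the separated molecules at B3LYP/def2-SVP//B3LYP-D3(BJ)/def2-SVP in the gas phase. For the two sides of the step, this calculation has a reaction energy that comes to -34.5 kcal/mol in electronic energy between the separate, relaxed molecules of the two sides at B3LYP/def2-SVP//B3LYP-D3(BJ)/def2-SVP in the gas phase. From B3LYP-D3(BJ)/def2-SVP to B3LYP/def2-SVP//B3LYP-D3(BJ)/def2-SVP the barrier, counted from the separated molecules, rises by 8.5 kcal/mol; both barriers are in electronic energy in the gas phase.

Both the functional and the basis set differ in the two remaining levels. The first of them assigns the saddle point a barrier that comes to 9.3 kcal/mol in electronic energy above the separated molecules at PBE0-D3(BJ)/def2-TZVP//B3LYP-D3(BJ)/def2-SVP in the gas phase. Its single points on the minima yield a reaction energy that comes to -43.4 kcal/mol in electronic energy between the separate, relaxed molecules of the two sides at PBE0-D3(BJ)/def2-TZVP//B3LYP-D3(BJ)/def2-SVP in the gas phase. From B3LYP-D3(BJ)/def2-SVP to PBE0-D3(BJ)/def2-TZVP//B3LYP-D3(BJ)/def2-SVP the barrier, counted from the separated molecules, rises by 3.9 kcal/mol; both barriers are in electronic energy in the gas phase.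

The remaining level assigns the saddle point a barrier that comes to 8.7 kcal/mol in electronic energy above the separated molecules at M06-2X/6-31G(d)//B3LYP-D3(BJ)/def2-SVP in the gas phase. For the two sides, the step then has a reaction energy that comes to -50.2 kcal/mol in electronic energy between the separate, relaxed molecules of the two sides at M06-2X/6-31G(d)//B3LYP-D3(BJ)/def2-SVP in the gas phase. From B3LYP-D3(BJ)/def2-SVP to M06-2X/6-31G(d)//B3LYP-D3(BJ)/def2-SVP the barrier, counted from the separated molecules, rises by 3.3 kcal/mol; both barriers are in electronic energy in the gas phase.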